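`C[C:6](C)=[N+:2](c1ccccc1)[BH3-:8]`

Two methyl groups sit on C6, and C6 is double-bonded to N2. N2 carries the phenyl group and B8, with a formal positive charge on N2 and a formal negative charge on B8, and B8 holds three hydrogens, among them H8. The reaction as drawn is `C[C:6](C)=[N+:2](c1ccccc1)[BH3-:8]>>C[CH:6](C)[N:2](c1ccccc1)[BH2:8]`. The step drawn here, read from left to right, is a hydride shift from boron to carbon in the Lewis adduct of a borane and an imine. The step starts from the Lewis adduct of the borane and the imine, and the B-N bond stays; this calculation treats that adduct alone, in the gas phase.

Reading the two sides against each other, H8-C6 forms and B8-H8 breaks, while C6-N2 drops to a single bond. On the right, C6 holds two methyl groups and the former H8, B8 keeps two hydrogens, and neither N2 nor B8 bears a formal charge. The saddle point of this step and the minima on both sides were optimised at B3LYP-D3(BJ)/def2-SVP, and each other level named below is a single point on those geometries. How high is the barrier at each of these levels? What reaction energy does each give? How far does each barrier lie from the one at the geometry's own level?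

Energies are given in electronic energy at B3LYP-D3(BJ)/def2-SVP in the gas phase, unless something else is named, and a barrier is counted from the reactant at its lowest located minimum. The geometry's own level gives the step a 25.9 kcal/mol barrier in electronic energy above the reactant at its lowest located minimum at B3LYP-D3(BJ)/def2-SVP in the gas phase. The first single point yields a 26.3 kcal/mol barrier in electronic energy above the reactant at its lowest located minimum at B3LYP/6-31G(d)//B3LYP-D3(BJ)/def2-SVP in the gas phase. The next one gives the step a 25.2 kcal/mol barrier in electronic energy above the reactant at its lowest located minimum at M06-2X/6-311+G(d,p)//B3LYP-D3(BJ)/def2-SVP in the gas phase. Then comes a 24.2 kcal/mol barrier in electronic energy above the reactant at its lowest located minimum at PBE0-D3(BJ)/def2-TZVP//B3LYP-D3(BJ)/def2-SVP in the gas phase. The last two single points differ in basis set alone. One of them yields a 26.1 kcal/mol barrier in electronic energy above the reactant at its lowest located minimum at ωB97X-D/6-311+G(d,p)//B3LYP-D3(BJ)/def2-SVP in the gas phase. The other gives a 26.1 kcal/mol barrier in electronic energy above the reactant at its lowest located minimum at ωB97X-D/def2-TZVP//B3LYP-D3(BJ)/def2-SVP in the gas phase.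

Now the reaction energies, in the same order of levels. The geometry's own level returns a reaction energy in electronic energy between the separate, relaxed molecules of the two sides at B3LYP-D3(BJ)/def2-SVP in the gas phase that comes to -23.9 kcal/mol. The first single point yields a reaction energy in electronic energy between the separate, relaxed molecules of the two sides at B3LYP/6-31G(d)//B3LYP-D3(BJ)/def2-SVP in the gas phase that comes to -23.2 kcal/mol. Next stands a reaction energy in electronic energy between the separate, relaxed molecules of the two sides at M06-2X/6-311+G(d,p)//B3LYP-D3(BJ)/def2-SVP in the gas phase that comes to -26.4 kcal/mol. Then comes a reaction energy in electronic energy between the separate, relaxed molecules of the two sides at PBE0-D3(BJ)/def2-TZVP//B3LYP-D3(BJ)/def2-SVP in the gas phase that comes to -22.5 kcal/mol. The pair that differs in basis set opens with a reaction energy in electronic energy between the separate, relaxed molecules of the two sides at ωB97X-D/6-311+G(d,p)//B3LYP-D3(BJ)/def2-SVP in the gas phase that comes to -25.6 kcal/mol. Its second member gives a reaction energy in electronic energy between the separate, relaxed molecules of the two sides at ωB97X-D/def2-TZVP//B3LYP-D3(BJ)/def2-SVP in the gas phase that comes to -24.6 kcal/mol.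

The shifts of the barrier against the geometry's own level come next, again in the same order. For the first single point, going from B3LYP-D3(BJ)/def2-SVP to B3LYP/6-31G(d)//B3LYP-D3(BJ)/def2-SVP, in electronic energy in the gas phase, moves the barrier, counted from the reactant at its lowest located minimum, by 0.4 kcal/mol, which counts as about the same. For the second, going from B3LYP-D3(BJ)/def2-SVP to M06-2X/6-311+G(d,p)//B3LYP-D3(BJ)/def2-SVP, in electronic energy in the gas phase, moves the barrier, counted from the reactant at its lowest located minimum, by 0.7 kcal/mol, which counts as about the same. For the third, going from B3LYP-D3(BJ)/def2-SVP to PBE0-D3(BJ)/def2-TZVP//B3LYP-D3(BJ)/def2-SVP, in electronic energy in the gas phase, lowers the barrier, counted from the reactant at its lowest located minimum, by 1.7 kcal/mol. Within the pair that differs in basis set, going from B3LYP-D3(BJ)/def2-SVP to ωB97X-D/6-311+G(d,p)//B3LYP-D3(BJ)/def2-SVP, in electronic energy in the gas phase, moves the barrier, counted from the reactant at its lowest located minimum, by 0.2 kcal/mol, which counts as about the same. For its second member, going from B3LYP-D3(BJ)/def2-SVP to ωB97X-D/def2-TZVP//B3LYP-D3(BJ)/def2-SVP, in electronic energy in the gas phase, moves the barrier, counted from the reactant at its lowest located minimum, by 0.2 kcal/mol, which counts as about the same.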